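What sits where, and what has to be known before anything is claimed? The step as drawn is `CCOC(=O)[C:8]1=[CH:6][C@H:5](C)[N:1]=[N:3][CH2:7]1>>CCOC(=O)[C:8](/[CH:6]=[CH:5]/C)=[CH2:7].[N:1]#[N:3]`. The reactant is a ring of six atoms. A methyl group sits on C5, next to N1, and the ethyl ester group sits on C8, which is bonded to C6 and C7. C7 is a methylene carbon bonded to N3.

As drawn, from left to right, this step is a retro-Diels-Alder loss of dinitrogen from a 3,6-dihydropyridazine to a diene.

Read off the drawing, C5-N1 and C7-N3 break, C5-C6 and C8-C7 rise to double bonds, C6-C8 drops to a single bond, and N3-N1 rises to a triple bond.

What might one anticipate from the structures alone? The forecaster pictured a single concerted event in which dinitrogen leaves. The forecaster reasoned that dinitrogen was an exceptionally stable leaving fragment and that the barrier would be lowered for that reason. The forecaster reasoned that the cost of breaking two carbon-nitrogen single bonds would be outweighed by one new carbon-carbon pi bond, the tightening of the nitrogen double bond into a triple bond and the conjugation of the new diene with the ester. The forecaster expected a net release of energy on that account.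

So the first thing to ask is how high the climb is, and what exactly that figure counts. Energies are given in electronic energy at ωB97M-V/def2-TZVP//B3LYP-D3(BJ)/def2-SVP in the gas phase, unless something else is named, and a barrier is counted from the reactant at its lowest located minimum. The calculation arrives at a barrier of 11.3 kcal/mol in electronic energy above the reactant at its lowest located minimum at ωB97M-V/def2-TZVP//B3LYP-D3(BJ)/def2-SVP in the gas phase. The blind forecast of 28.0 kcal/mol for the barrier in electronic energy above the reactant at its lowest located minimum at ωB97M-V/def2-TZVP//B3LYP-D3(BJ)/def2-SVP in the gas phase was 16.7 kcal/mol too high.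

A sceptic asks next how far that figure depends on the method. With the saddle point and the minima on both sides kept as optimised at B3LYP-D3(BJ)/def2-SVP, the barrier in electronic energy above the reactant at its lowest located minimum in the gas phase comes to 7.8 kcal/mol at B3LYP-D3(BJ)/def2-SVP, 7.2 kcal/mol at B3LYP/6-31G(d), 11.9 kcal/mol at ωB97X-D/6-311+G(d,p), 11.8 kcal/mol at ωB97X-D/def2-TZVP and 11.3 kcal/mol at ωB97M-V/def2-TZVP. How far does each of these sit from the value on which the geometries rest? First, going from B3LYP-D3(BJ)/def2-SVP to B3LYP/6-31G(d)//B3LYP-D3(BJ)/def2-SVP, in electronic energy in the gas phase, moves the barrier, counted from the reactant at its lowest located minimum, by 0.6 kcal/mol, which counts as about the same. Next, going from B3LYP-D3(BJ)/def2-SVP to ωB97X-D/6-311+G(d,p)//B3LYP-D3(BJ)/def2-SVP, in electronic energy in the gas phase, raises the barrier, counted from the reactant at its lowest located minimum, by 4.1 kcal/mol. Third, going from B3LYP-D3(BJ)/def2-SVP to ωB97X-D/def2-TZVP//B3LYP-D3(BJ)/def2-SVP, in electronic energy in the gas phase, raises the barrier, counted from the reactant at its lowest located minimum, by 4.0 kcal/mol.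

Does a surrounding medium matter? The calculation tries two solvents, each treated with two continuum models. To begin with, going from the gas phase to a conductor-like polarizable continuum model of toluene at B3LYP-D3(BJ)/def2-SVP, in electronic energy, moves the barrier, counted from the reactant at its lowest located minimum, by 1.0 kcal/mol, which counts as about the same. With the second model of that solvent, going from the gas phase to the SMD (solvation model based on density) continuum model of toluene at B3LYP-D3(BJ)/def2-SVP, in electronic energy, raises the barrier, counted from the reactant at its lowest located minimum, by 1.3 kcal/mol. For the other solvent, going from the gas phase to a conductor-like polarizable continuum model of acetonitrile at B3LYP-D3(BJ)/def2-SVP, in electronic energy, raises the barrier, counted from the reactant at its lowest located minimum, by 1.7 kcal/mol. Its second model completes the set: going from the gas phase to the SMD (solvation model based on density) continuum model of acetonitrile at B3LYP-D3(BJ)/def2-SVP, in electronic energy, raises the barrier, counted from the reactant at its lowest located minimum, by 2.4 kcal/mol.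

The last question is where the step leads, and how far down. The path closes with a reaction energy in electronic energy between the minima at the two ends of the path at ωB97M-V/def2-TZVP//B3LYP-D3(BJ)/def2-SVP in the gas phase that comes to -34.4 kcal/mol. Beside it stands a reaction energy in electronic energy between the minima at the two ends of the path at B3LYP-D3(BJ)/def2-SVP in the gas phase that comes to -30.5 kcal/mol. Once the products are apart, there is one further figure to ask about. That figure is a reaction energy in electronic energy between the separate, relaxed molecules of the two sides at ωB97M-V/def2-TZVP//B3LYP-D3(BJ)/def2-SVP in the gas phase that comes to -33.2 kcal/mol. The blind forecast of -45.0 kcal/mol for the reaction energy in electronic energy between the separate, relaxed molecules of the two sides at ωB97M-V/def2-TZVP//B3LYP-D3(BJ)/def2-SVP in the gas phase was 11.8 kcal/mol too low.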